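`c1ccc([C:4]#[N+:3][CH2-:7])cc1.CCOC[C:9]#[CH:5]>>CCOC[C:9]1=[CH:5][C:4](c2ccccc2)=[N:3][CH2:7]1`

`c1ccc([C:4]#[N+:3][CH2-:7])cc1.COCC[C:9]#[CH:5]>>COCC[C:9]1=[CH:5][C:4](c2ccccc2)=[N:3][CH2:7]1`

Read from left to right, both reactions drawn here are of one class: each is a 1,3-dipolar cycloaddition of a nitrile ylide to an alkyne.

The ylide is the same in the ethoxy member and the methoxymethyl member: a phenyl group on C4, then N3 with the formal positive charge, then a methylene end, C7, with the formal negative charge. The partner in each is a terminal alkyne, with a hydrogen on C5 and a methylene carbon attached to C9. The bond making is also the same in both reactions: C4-C5 forms and C7-C9 forms, so the two ends of the ylide join the two alkyne carbons. No bond is drawn as breaking outright. The triple bond C5-C9 is drawn as a double bond in the product, and the carbon-nitrogen triple bond of the ylide also appears as a double bond there.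

The one change sits on the methylene carbon attached to C9. In the ethoxy member, that methylene carries an ethoxy group, with its oxygen bonded directly to the methylene. In the methoxymethyl member, it carries a methoxymethyl group, which puts a second methylene between that carbon and the oxygen. The changed group therefore stands next to C9, an atom that gains a bond, and not on a reacting atom itself.

Each product holds a five-membered ring with one nitrogen. Going round that ring, one meets C4, N3, C7, C9 and C5; the phenyl group stays on C4, and the ether side chain stays on C9.

Both kinds of energy are asked on one set of geometries, optimised at B3LYP-D3(BJ)/def2-SVP, with the harmonic frequencies from there; the numbers compared are barriers at B3LYP-D3(BJ)/def2-SVP in the gas phase; either member's barrier starts from the separated molecules; at 1.0 kcal/mol or less a gap counts as too close to call; a zero-point-corrected energy holds the electronic energy and the zero-point energy of the harmonic vibrations.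

The ethoxy member's barrier stands at 5.1 kcal/mol and the methoxymethyl member's at 8.1 kcal/mol in electronic energy; the ethoxy member's is the lower by 3.0 kcal/mol.

In the zero-point-corrected energy one finds a barrier of 5.8 kcal/mol for the ethoxy member and of 8.8 kcal/mol for the methoxymethyl member; the gap is 3.0 kcal/mol, and the lower barrier is the ethoxy member's.

With the change of the kind of energy the ethoxy member's barrier moves by +0.7 kcal/mol and the methoxymethyl member's by +0.7 kcal/mol: taken as the methoxymethyl member's barrier less the ethoxy member's, the gap is +3.0 kcal/mol before the change and after, no move to the tenth.

With 136 pairs of 153 reactions of this class counted, the same change of the kind of energy moves a barrier by 0.9 kcal/mol in the median and a pair's gap by 0.2 kcal/mol, sizes without sign; eight of ten gaps move by 0.4 kcal/mol or less; 99 of the pairs have a gap that is called in electronic energy: in the zero-point-corrected energy the order is kept in 94 of these, turned round in none and too close to call in 5; the count holds this pair too.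

If a further pair of this class is in question, carry the gap over from electronic energy to the zero-point-corrected energy unchanged and allow 0.4 kcal/mol, which covers eight cases of ten; the barriers themselves move at least twice as far: 0.9 kcal/mol in the median against 0.2 kcal/mol; the 0.4 kcal/mol comes from the spread of the gaps' moves and holds nothing of the error of the harmonic treatment.

The gap of this pair moves by 0.0 kcal/mol, which lies within the 0.4 kcal/mol of eight in ten; and the order stands: the lower barrier is the ethoxy member's in electronic energy and in the zero-point-corrected energy.

How often such an estimate holds was counted on some computed cases of the class; for further cases it may hold less often.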